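`N#Cc1cccc([C@H:1]2[CH:2]=[C:6](C(F)(F)F)[O:4]2)c1>>N#Cc1cccc(/[CH:1]=[CH:2]/[C:6](C(F)(F)F)=[O:4])c1`

`C[Si](C)(C)[C@H:1]1[CH:2]=[C:6](C(F)(F)F)[O:4]1>>C[Si](C)(C)/[CH:1]=[CH:2]/[C:6](C(F)(F)F)=[O:4]`

As drawn, from left to right, either reaction is a four-electron ring opening of a 2H-oxete.

The single change between the two structures is the group on C1. In the 3-cyanophenyl member, C1 carries a benzene ring through one of its ring carbons, and that ring has a cyano group at the meta position. In the trimethylsilyl member, C1 carries a silicon atom with three methyl groups on it. Everything else in the two starting molecules is the same. Each is a ring of four atoms: three carbons and one oxygen. Going round the ring of either member, O4 is joined to C1, C1 to C2, C2 to C6 by a double bond, and C6 back to O4. C6 also bears a trifluoromethyl group, and C1 and C2 each have one hydrogen. One bond breaks in each reaction, O4-C1, and no new bond forms. As drawn from left to right, C6-C2 drops to a single bond, C2-C1 rises to a double bond, and O4-C6 rises to a double bond. The changed group stands directly on C1, an atom that loses a bond; in the 3-cyanophenyl member, the cyano group stands further off, out on the benzene ring. Each product is an open chain: a ketone whose carbonyl carbon C6 holds the trifluoromethyl group and C2, with a trans double bond between C2 and C1 and the changed group on C1.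

A barrier means, for both members, the height above the reactant at its lowest located minimum; a gap is called only where it is larger than 1.0 kcal/mol; all barriers here are electronic energies in the gas phase; the energies at both levels rest on the geometries optimised at B3LYP-D3(BJ)/def2-SVP.

The 3-cyanophenyl member's barrier stands at 16.9 kcal/mol and the trimethylsilyl member's at 25.5 kcal/mol at B3LYP-D3(BJ)/def2-SVP, a gap of 8.6 kcal/mol with the 3-cyanophenyl member as the lower.

The barriers at ωB97M-V/def2-TZVP are 21.0 kcal/mol for the 3-cyanophenyl member and 28.3 kcal/mol for the trimethylsilyl member: the two lie 7.3 kcal/mol apart, and the 3-cyanophenyl member has the lower barrier.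

The change from B3LYP-D3(BJ)/def2-SVP to ωB97M-V/def2-TZVP moves the 3-cyanophenyl member's barrier by +4.1 kcal/mol and the trimethylsilyl member's by +2.8 kcal/mol; with its sign, as the trimethylsilyl member's barrier less the 3-cyanophenyl member's, the gap reads +8.6 kcal/mol and then +7.3 kcal/mol: a move of 1.3 kcal/mol.

Taking the counted pairs of the class together, 368 pairs of 264 reactions, the median size of a barrier's move is 3.5 kcal/mol, that of a gap's move 0.3 kcal/mol; 1.5 kcal/mol or less is the move of eight gaps in ten; 296 of the pairs have a gap that is called at B3LYP-D3(BJ)/def2-SVP: at ωB97M-V/def2-TZVP the order is kept in 279 of these, turned round in none and too close to call in 17; this pair is among those counted.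

For a further pair of this class, the estimate of the gap at ωB97M-V/def2-TZVP is the gap at B3LYP-D3(BJ)/def2-SVP, to within 1.5 kcal/mol in eight cases of ten; a barrier by itself moves by 3.5 kcal/mol in the median, at least twice as far as a gap (0.3 kcal/mol); what is counted is what the change of level does to a pair's gap, not the error of either level.

Worked on this pair: a move of 1.3 kcal/mol, within the allowance of 1.5 kcal/mol; the order of the two holds, with the 3-cyanophenyl member the lower at B3LYP-D3(BJ)/def2-SVP as at ωB97M-V/def2-TZVP.

How often such an estimate holds was counted on some computed cases of the class; for further cases it may hold less often.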